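`CS[C:6](=[S:5])[O:8][c:9]1ccccc1>>CS[C:6]([S:5][c:9]1ccccc1)=[O:8]`

`CS[C:6](=[S:5])[O:8][c:9]1ccc(OC(C)C)cc1>>CS[C:6]([S:5][c:9]1ccc(OC(C)C)cc1)=[O:8]`

Read from left to right, both reactions drawn here are of one class: each is a 1,3 shift of an aryl group from oxygen to sulfur in O-aryl thiono compounds.

The single change between the two structures lies at one ring position: the hydrogen member carries a hydrogen on the ring carbon para to C9, and the isopropoxy member carries an isopropoxy group there, bound to the ring through its own oxygen. The rest of the drawing is common to both. Each reactant is built around the central carbon C6, which bears a methylsulfanyl group, a double bond to the sulfur S5 and a single bond to the oxygen O8. O8 is also bound to C9, a carbon of the benzene ring. In both reactions C9-S5 forms and C9-O8 breaks, so the ring passes from oxygen to sulfur. C6-S5 drops to a single bond, and O8-C6 rises to a double bond. The methylsulfanyl group keeps its place on C6. The isopropoxy group stands further off from the reacting atoms: two ring carbons separate its ring carbon from C9 along either side of the ring, so it sits neither on an atom that gains or loses a bond nor next to one. In each product C6 bears a double bond to O8, the methylsulfanyl group and a single bond to S5, and S5 is bound to the ring through C9. The product of the hydrogen member carries a phenyl ring on S5, and the product of the isopropoxy member has its isopropoxy group para to C9.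

Both members' barriers are counted from the reactant at its lowest located minimum; both kinds of energy are computed on one set of geometries, optimised at B3LYP-D3(BJ)/def2-SVP, with the harmonic frequencies from there; every barrier below is computed at B3LYP-D3(BJ)/def2-SVP in the gas phase; two barriers that lie 1.0 kcal/mol or less apart count as too close to call; for the free energies every molecule counts as an ideal gas at 1 atm and 298.15 K. In electronic energy one finds a barrier of 40.4 kcal/mol for the hydrogen member and of 42.3 kcal/mol for the isopropoxy member: the two lie 1.9 kcal/mol apart, and the hydrogen member has the lower barrier. The barriers in free energy are 39.5 kcal/mol for the hydrogen member and 41.4 kcal/mol for the isopropoxy member; between the two lies a gap of 1.9 kcal/mol, the hydrogen member being the lower. Between electronic energy and free energy the two barriers move by -0.9 kcal/mol (the hydrogen member) and -0.9 kcal/mol (the isopropoxy member): taken as the isopropoxy member's barrier less the hydrogen member's, the gap is +1.9 kcal/mol before the change and after, the same to the tenth. With 160 pairs of 145 reactions of this class counted, the sizes of the moves have these medians: 1.4 kcal/mol for a barrier, 0.3 kcal/mol for a gap; for eight of ten gaps the move is 0.5 kcal/mol or less; of the 41 pairs whose gap is called in electronic energy, the order in free energy is the same in 29, the reverse in none and too close to call in 12; the class's count takes in this pair too. With a further pair of the class in view, the gap in free energy is usually found within 0.5 kcal/mol of the gap in electronic energy; the barriers themselves move at least twice as far: 1.4 kcal/mol in the median against 0.3 kcal/mol; the 0.5 kcal/mol comes from the spread of the gaps' moves and says nothing of the error of the harmonic treatment. The gap of this pair moves by 0.0 kcal/mol, which lies within the 0.5 kcal/mol that covers eight cases of ten; and the order stands: the lower barrier is the hydrogen member's in electronic energy and in free energy.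

How often such an estimate holds was counted on some computed cases of the class; for further cases it may hold less often.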